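How far does the barrier of this step depend on the kind of calculation, and what should I allow for on a next step like it?

Begin with the drawing, `[H]/N=[C:6](/C)[CH:4]=C.C[NH:2]C>>[H]/N=[C:6](/C)[N:2](C)C.C=[CH2:4]`: C6 carries a methyl group, a double bond to a nitrogen bearing one hydrogen, and a single bond to C4, and C4 is the inner carbon of a vinyl group, bearing one hydrogen and joined by a double bond to a methylene end.

The steps classed with this one are steps that start from two molecules, taken from a public data set and computed anew; they share one pattern of bonds with it: a carbon-hydrogen bond forms, a carbon-nitrogen bond forms, a carbon-carbon bond breaks and a hydrogen-nitrogen bond breaks. For the class it counts which bonds change and which of them share an atom, nothing else in the molecules; no member has more than 10 non-hydrogen atoms.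

The first molecule is an imine whose carbon C6 holds that vinyl group. Its partner is dimethylamine, whose nitrogen N2 carries two methyl groups and the hydrogen H2. Two bonds break, N2-H2 and C6-C4, and two form, H2-C4 and N2-C6. The reacting atoms N2, H2, C4 and C6 form a ring of four atoms at the saddle point. In the products, C6 bears a dimethylamino group where the vinyl group stood, and C4 bears the former H2 in ethene.

Gas phase, electronic energies, barriers from the separated molecules; the geometries come from B3LYP-D3(BJ)/def2-SVP. 71.3 kcal/mol at M06-2X/def2-TZVP, 71.8 kcal/mol at ωB97M-V/def2-TZVP: this step's barrier moves by +0.5 kcal/mol between the two. Over 90 steps of the class, computed alike, that change has a median of +0.6 kcal/mol; its middle eight tenths run from +0.1 kcal/mol to +1.1 kcal/mol: this step lies inside that span. The rule to carry over to a next step of this class computed alike: barrier at M06-2X/def2-TZVP plus the class's median gives the barrier at ωB97M-V/def2-TZVP, within 0.5 kcal/mol for eight of ten or more of the steps counted. Taken as it is, this step's barrier at M06-2X/def2-TZVP misses the one at ωB97M-V/def2-TZVP by 0.5 kcal/mol; adding the median gives 71.9 kcal/mol and leaves 0.1 kcal/mol: within the allowance. This step is one of the 90 steps counted.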